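Begin at the reactant end of the path, before any bond has started to change, and look at the whole step as drawn: `COc1cccc([C:9]2=[CH:7][C:6](=[O:2])[C:4](=[O:10])[O:1]2)c1>>COc1cccc([C:9]([CH:7]=[C:6]=[O:2])=[O:1])c1.[C-:4]#[O+:10]`. As drawn, from left to right, this step is a loss of carbon monoxide from a furan-2,3-dione to an alpha-oxoketene.

What do you have in the reactant, `COc1cccc([C:9]2=[CH:7][C:6](=[O:2])[C:4](=[O:10])[O:1]2)c1`? A five-membered ring of four carbons and one oxygen. Walk round it with me. O1 is the ring oxygen, bonded to C9 on one side and to C4 on the other. C4 is a carbonyl carbon with O10 as its oxygen, and it is joined to C6. C6 is a second carbonyl carbon, carrying O2, and you see that the two carbonyl groups stand on neighbouring ring atoms. Next comes C7, which bears the one hydrogen of the ring. C7 is joined by a double bond to C9, and C9 is bonded to O1, where you started.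

What else stands at the reacting atoms? C9 carries the one substituent of the ring, a phenyl ring with a methoxy group meta to C9. C4 and C6 bear nothing beyond their oxygens and their ring neighbours.

Now the other end. What leaves? Carbon monoxide, `[C-:4]#[O+:10]`, made of C4 and O10. What stays? The open chain `COc1cccc([C:9](=[O:1])[CH:7]=[C:6]=[O:2])c1`, in which C9 keeps its aryl group and holds O1 as a carbonyl oxygen, C7 keeps its hydrogen, and C6 carries O2 at the ketene end.

Which bonds have to change? Two bonds break, O1-C4 and C4-C6, and these are the two that hold C4 in the ring. No new pair of atoms becomes bonded. The rest is a change of order along the atoms that remain. O1-C9 rises to a double bond. C6-C7 rises to a double bond. C7-C9 drops to a single bond. C4-O10 goes from the double bond of a carbonyl group to the triple bond drawn for carbon monoxide. C6-O2 is drawn as a double bond on both sides of the arrow.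

Counted from the minimum at the reactant end of the path, the energies are electronic, at B3LYP-D3(BJ)/def2-SVP in the gas phase; how far a bond has come is measured by the share made of its change in Wiberg bond order from end to end of the path. 28.5 kcal/mol is the barrier, +19.2 kcal/mol the reaction energy. At the saddle point O1-C4 measures 2.07 Å (bond order 0.25) and C4-C6 measures 2.08 Å (bond order 0.35). 67%: so far, on the mean, the two breaking bonds have come at the saddle point; over 307 steps of the class, computed alike, the median is 68%, and the middle eight tenths run from 66% to 74%: this step lies at the lower edge of that span, within a point of its end. These steps split at their median reaction energy, +19.0 kcal/mol: the less uphill half has its saddle points at a median of 67%, the other half at 72%: in this class the bonds have come less far at the saddle points of the less uphill steps; this step is of the more uphill half. Three classes, computed alike and ordered by their median reaction energies, each with that median and, behind it, the median of how far the bonds have come at its saddle points: 633 steps of the kind a 1,3-dipolar cycloaddition of a sulfine (a thiocarbonyl oxide) to an alkyne: -56.9 kcal/mol, 30%; 136 steps of the kind a [4+2] cycloaddition of an alpha-oxoketene with a carbonyl compound to a 1,3-dioxin-4-one: -22.6 kcal/mol, 24%; this step's own class, 307 steps: +19.0 kcal/mol, 68%. Over the steps of this step's class the bond in O1-C4's place is the further along at the saddle point in 79 of every 100, the one in C4-C6's place in 0; in 21 the two are level or no call can be made; in this step O1-C4 is the further along. In this step's class the bonds have come within 6 points of the class's median in eight of ten or more of the steps: so much to allow for on a next step of the class; less far the less uphill that next step is. At the more reliable ωB97M-V/def2-TZVP the median reaction energy for the 1,3-dipolar cycloaddition of a sulfine to an alkyne would be about -49 kcal/mol in place of -56.9 kcal/mol.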